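Notes to self on this step, structures first: `c1ccc([C:8](=[O:1])[N-:4][N+:2]#[C:5]c2ccoc2)cc1>>c1ccc(-[c:8]2[o:1][c:5](-c3ccoc3)[n:2][n:4]2)cc1`. On the left, C8 carries a phenyl ring and a doubly bonded O1, and it is joined to N4, which holds the formal negative charge. N4 is bonded to N2, which holds the formal positive charge, and N2 is triple-bonded to C5. C5 carries a furan ring. N2 and N4 have no substituents of their own, so the two ring systems sit at opposite ends of a chain running from O1 through C8, N4 and N2 to C5.

On the right, the formal charges are gone and the molecule has a five-membered ring holding O1, C5, N2, N4 and C8, with the phenyl ring still on C8 and the furan ring still on C5. C5-O1 is the one bond that forms as drawn, and no bond breaks. In a drawing with localised bonds, N4-C8 rises to a double bond and C8-O1 drops to a single bond, while C5-N2 goes from triple to double.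

The step drawn here, read from left to right, is a ring closure of an N-acyl nitrile imine to a 1,3,4-oxadiazole.

The saddle point and the minima on both sides were optimised at B3LYP-D3(BJ)/def2-SVP in gas phase, and every other level below is a single point on those geometries. Open questions: how high is the barrier at the geometry's own level? What value does each other level give for this same saddle point, and how far is that value from the first one? What does each level give for the reaction energy?

Unless something else is named, an energy here is an electronic energy at B3LYP-D3(BJ)/def2-SVP in the gas phase, and a barrier is counted from the reactant at its lowest located minimum. The reference for everything below is a barrier in electronic energy above the reactant at its lowest located minimum at B3LYP-D3(BJ)/def2-SVP in the gas phase that comes to 6.6 kcal/mol. Beside it stands a reaction energy of -32.5 kcal/mol in electronic energy between the separate, relaxed molecules of the two sides at B3LYP-D3(BJ)/def2-SVP in the gas phase.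

Basis set alone comes first. This single point brings a barrier in electronic energy above the reactant at its lowest located minimum at B3LYP-D3(BJ)/def2-TZVP//B3LYP-D3(BJ)/def2-SVP in the gas phase that comes to 5.9 kcal/mol. For the whole step it has a reaction energy of -32.1 kcal/mol in electronic energy between the separate, relaxed molecules of the two sides at B3LYP-D3(BJ)/def2-TZVP//B3LYP-D3(BJ)/def2-SVP in the gas phase. In electronic energy in the gas phase, the change from B3LYP-D3(BJ)/def2-SVP to B3LYP-D3(BJ)/def2-TZVP//B3LYP-D3(BJ)/def2-SVP moves the barrier, counted from the reactant at its lowest located minimum, by 0.7 kcal/mol, which counts as about the same.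

The next single point changes two things in the name, the basis set and the dispersion term. Here the calculation has a barrier in electronic energy above the reactant at its lowest located minimum at B3LYP/6-31G(d)//B3LYP-D3(BJ)/def2-SVP in the gas phase that comes to 5.4 kcal/mol. For the whole step it comes with a reaction energy of -35.3 kcal/mol in electronic energy between the separate, relaxed molecules of the two sides at B3LYP/6-31G(d)//B3LYP-D3(BJ)/def2-SVP in the gas phase. In electronic energy in the gas phase, the change from B3LYP-D3(BJ)/def2-SVP to B3LYP/6-31G(d)//B3LYP-D3(BJ)/def2-SVP lowers the barrier, counted from the reactant at its lowest located minimum, by 1.2 kcal/mol.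

Now other functionals, starting with the basis set of the first single point. That entry is a barrier in electronic energy above the reactant at its lowest located minimum at PBE0-D3(BJ)/def2-TZVP//B3LYP-D3(BJ)/def2-SVP in the gas phase that comes to 6.1 kcal/mol. Its partner is a reaction energy of -37.8 kcal/mol in electronic energy between the separate, relaxed molecules of the two sides at PBE0-D3(BJ)/def2-TZVP//B3LYP-D3(BJ)/def2-SVP in the gas phase. In electronic energy in the gas phase, the change from B3LYP-D3(BJ)/def2-SVP to PBE0-D3(BJ)/def2-TZVP//B3LYP-D3(BJ)/def2-SVP moves the barrier, counted from the reactant at its lowest located minimum, by 0.5 kcal/mol, which counts as about the same.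

Next, a different functional with a basis set of its own. This one brings a barrier in electronic energy above the reactant at its lowest located minimum at M06-2X/6-311+G(d,p)//B3LYP-D3(BJ)/def2-SVP in the gas phase that comes to 7.5 kcal/mol. The same single point has a reaction energy of -38.1 kcal/mol in electronic energy between the separate, relaxed molecules of the two sides at M06-2X/6-311+G(d,p)//B3LYP-D3(BJ)/def2-SVP in the gas phase. In electronic energy in the gas phase, the change from B3LYP-D3(BJ)/def2-SVP to M06-2X/6-311+G(d,p)//B3LYP-D3(BJ)/def2-SVP moves the barrier, counted from the reactant at its lowest located minimum, by 0.9 kcal/mol, which counts as about the same.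

The remaining functional uses the basis set of the geometry's own level. It brings a barrier in electronic energy above the reactant at its lowest located minimum at ωB97X-D/def2-SVP//B3LYP-D3(BJ)/def2-SVP in the gas phase that comes to 7.0 kcal/mol. Its partner is a reaction energy of -38.1 kcal/mol in electronic energy between the separate, relaxed molecules of the two sides at ωB97X-D/def2-SVP//B3LYP-D3(BJ)/def2-SVP in the gas phase. In electronic energy in the gas phase, the change from B3LYP-D3(BJ)/def2-SVP to ωB97X-D/def2-SVP//B3LYP-D3(BJ)/def2-SVP moves the barrier, counted from the reactant at its lowest located minimum, by 0.4 kcal/mol, which counts as about the same.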